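Here is the step, drawn from start to end: `[Pd+:3]([c:6]1c(cc(/C=C2/C(C(C(=O)OCC)=C(S2)Nc2ccccc2)=O)cc1)[OH:7])(<-[OH:1][B-:4]1(OCC[O:2]1)[c:8]1ccc(F)cc1)<-[P:5](C(C)C)(C(C)C)C(C)C>>[Pd:3]([c:8]1ccc(F)cc1)(<-[OH:1][B:4]1OCC[O:2]1)(<-[P:5](C(C)C)(C(C)C)C(C)C)[c:6]1ccc(cc1[OH:7])/C=C1\SC(=C(C1=O)C(=O)OCC)Nc1ccccc1`. OrbMol v2 (a neural network potential) gave both geometries and energies. Start at the far end of the drawing, at the ethyl ester on the five-membered ring that contains sulfur. That ring also carries a ketone and a phenylamino group, and an alkene runs from it to a benzene ring. Walk around that benzene ring and you pass the hydroxyl group with H7 on its oxygen, then reach the neighbouring carbon, C6, which is bonded to Pd3. Pd3 carries triisopropylphosphine through P5. The last group drawn on the metal is the hydroxyl oxygen O1, which gives both electrons to Pd3 and is also bonded to B4. Boron sits in a five-membered ring with O2, a second oxygen and two carbons, and it holds the fluorophenyl group through C8. In kind, the step is a transmetalation from a bound boronate.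

Which group moves, and where does it go? C8 leaves B4 for Pd3. How far along the way is that group before anything happens? The drawing leaves it out, but C8 bridges B4 and Pd3 from the start. Where do the groups stand around palladium at the top of the climb? At the transition state C8 stands opposite P5, and O1 opposite C6.

Take the bonds that change first. Pd3-C8 is 2.33 Å in the first minimum, 2.14 Å at the transition state and 2.04 Å in the second minimum. In the first minimum C8-B4 is 1.65 Å, at the saddle point 2.00 Å. B4-O1 moves from 1.55 Å in the first minimum to 1.46 Å at the saddle and to 1.39 Å in the second minimum. Now take the bonds that link the metal to its other partners. In the first minimum Pd3-O1 is 2.17 Å, at the saddle point 2.21 Å. Pd3-P5 runs from 2.27 Å through 2.33 Å in the transition state to 2.40 Å, and Pd3-C6 goes from 1.97 Å through 1.97 Å at the saddle point to 1.98 Å. The angle C6-Pd3-C8 reads 89° in the transition state, against 98° in the first minimum and 84° in the second minimum.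

Does H7 on the hydroxyl group stay near the boron ring throughout? In the first minimum H7···O2 is 2.2 Å, at the transition state 2.2 Å, in the second minimum 2.9 Å. The potential was built to copy ωB97M-V with def2-TZVPD. Now for the energies, and first the scale they sit on. The zero is the starting minimum, in gas-phase electronic energy. The transfer of the fluorophenyl group takes a climb of 10.0 kcal/mol to the saddle point. The path began from one starting conformer. Counted from the start, the final form is 1.4 kcal/mol lower. The fluorophenyl palladium form faces a return barrier of 11.4 kcal/mol. Only this step of the coupling was computed, starting from the bound boronate.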